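`CC[C:9]#[N+:3][CH2-:6].C1CC1[CH:7]=[CH2:1]>>CC[C:9]1=[N:3][CH2:6][CH2:1][C@H:7]1C1CC1`

`CC[C:9]#[N+:3][CH2-:6].FC(F)(F)C(F)(F)[CH:7]=[CH2:1]>>CC[C:9]1=[N:3][CH2:6][CH2:1][C@@H:7]1C(F)(F)C(F)(F)F`

The pair shown is made of two reactions of a single class: each time, from left to right as drawn, a 1,3-dipolar cycloaddition of a nitrile ylide to an alkene.

The cyclopropyl member and the pentafluoroethyl member have the same nitrile ylide on the left-hand side: an ethyl group stands on C9, C9 is triply bonded to N3, which bears the formal positive charge, and N3 is bonded to the methylene carbon C6, which bears the formal negative charge. Its partner in each member is an alkene, with the terminal methylene carbon C1 doubly bonded to C7. The right-hand side of each member is one neutral molecule with a five-membered ring, made up of C9, N3, C6, C1 and C7. Two bonds form, C9-C7 and C6-C1, and none breaks. C7-C1 drops to a single bond. The carbon-nitrogen triple bond of the ylide appears as a double bond in the ring, and the two formal charges are gone. The one group that is changed stands on C7: a cyclopropyl ring in the cyclopropyl member, and in the pentafluoroethyl member a pentafluoroethyl group, joined through its carbon with two fluorines. On the left-hand side this group sits on the alkene carbon C7, an atom whose bonds change, and next to C1; on the right-hand side it sits on the same atom, now a ring carbon bonded to C9 and C1.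

Lower means further towards the negative; at 1.0 kcal/mol or less apart, two reaction energies are too close to call; gas phase and electronic energy are common to the four reaction energies; both reaction energies are defined alike: the difference between the separate, relaxed molecules of the two sides, with the left-hand side subtracted; the structures of reactants and products were optimised once, at B3LYP-D3(BJ)/def2-SVP, and both levels use them.

At B3LYP-D3(BJ)/def2-SVP the cyclopropyl member shows a reaction energy of -71.2 kcal/mol, the pentafluoroethyl member one of -75.7 kcal/mol: the pentafluoroethyl member is lower in reaction energy by 4.5 kcal/mol.

For the reaction energy at ωB97M-V/def2-TZVP the calculation returns -77.7 kcal/mol for the cyclopropyl member and -80.1 kcal/mol for the pentafluoroethyl member; the difference comes to 2.4 kcal/mol, and the lower value belongs to the pentafluoroethyl member.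

On paper, the pentafluoroethyl member's reaction forwards and the cyclopropyl member's backwards add up to an exchange, whose energy is the pentafluoroethyl member's reaction energy less the cyclopropyl member's.

From B3LYP-D3(BJ)/def2-SVP to ωB97M-V/def2-TZVP, -6.5 kcal/mol is the shift of the cyclopropyl member's reaction energy and -4.4 kcal/mol that of the pentafluoroethyl member's; that takes the difference from -4.5 kcal/mol to -2.4 kcal/mol: a change of 2.1 kcal/mol.

From 315 reactions of this class 328 pairs were formed and counted: 0.5 kcal/mol is the median size of a difference's change, 6.4 kcal/mol that of a reaction energy's shift; in eight pairs out of ten the change is 1.1 kcal/mol or less; a lower member can be named at B3LYP-D3(BJ)/def2-SVP in 225 pairs: at ωB97M-V/def2-TZVP the same member is lower in 201, the other in none, and the call is too close in 24; this pair is one of the pairs counted for the class.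

In the case of one more pair from this class, take the difference at ωB97M-V/def2-TZVP to be its value at B3LYP-D3(BJ)/def2-SVP: within 1.1 kcal/mol of that value eight times out of ten; the lower member stays the lower in 201 of 225 pairs that can be ranked; a difference changes by 0.5 kcal/mol in the median, a reaction energy on its own shifts by 6.4 kcal/mol: at least twice as much; the counts compare one setting with the other and give no verdict on either level.

Held against that rule, this pair's difference changes by 2.1 kcal/mol, outside the rule's 1.1 kcal/mol; the pentafluoroethyl member stays the lower member, at B3LYP-D3(BJ)/def2-SVP and at ωB97M-V/def2-TZVP.

How often such an estimate holds was counted on some computed cases of the class; for further cases it may hold less often.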